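Student: In this carbamoyl shift, where along the path do the bonds change, and how high is the climb?

Start with what the drawing shows. The reactant is `[H]/[N:7]=[C:1](\[N:6]=C)[CH2:9][C:3](N)=O`. C1 is the hub: it carries the imine nitrogen N7 with its hydrogen, the nitrogen N6 that is doubly bonded to a terminal methylene group, and the methylene carbon C9. C9 in turn holds C3, the carbonyl carbon of a primary amide. In the product, `[H]/[N:7]=[C:1](\[N+:6](=C)[C:3](N)=O)[CH2-:9]`, the amide group sits on N6, which now bears a formal positive charge, and C9 is left as a methylene end with a formal negative charge. So C3-N6 forms and C9-C3 breaks. The reacting atoms C1, N6, C3 and C9 make a ring of four atoms at the transition state.

What would one expect from the structures alone? The forecaster pictured the lone pair on N6 attacking the carbonyl carbon and C9 being expelled as a carbanion. It reasoned that such a carbanion should be a poor leaving group, and that a product with separated charges in the gas phase should lie high above the neutral reactant. The forecaster concluded that the transition state should therefore look like the product and come late. The forecaster argued that the barrier would have to exceed that reaction energy, with a further cost expected from the small cyclic arrangement. On the sequence, the forecaster reasoned that attack at a carbonyl carbon should run ahead of the departure of the leaving group, so that C3-N6 would change before C9-C3. It thought that the path would then show a stage of bond making and a second stage of bond cleavage.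

Now follow the computed path. Two conventions come beforehand: unless something else is named, an energy here is an electronic energy at B3LYP-D3(BJ)/def2-SVP in the gas phase, and a barrier is counted from the minimum at the reactant end of the path, and the bond orders are of Wiberg's kind, in the IAO basis.

Look at the two distances from C3 near the start of the stretch. In the calculation, 4% into the stretch of the path in which the bonds change, the electronic energy at B3LYP-D3(BJ)/def2-SVP in the gas phase stands at 29.7 kcal/mol above the minimum at the reactant end of the path; C3-N6 is 2.17 Å long (bond order 0.07), C9-C3 is 1.62 Å long (0.89).

Next, where is the top? The optimised saddle point gives a barrier in electronic energy above the minimum at the reactant end of the path at B3LYP-D3(BJ)/def2-SVP in the gas phase that comes to 68.6 kcal/mol. A single-point energy on the same geometry gives a barrier in electronic energy above the minimum at the reactant end of the path at ωB97M-V/def2-TZVP//B3LYP-D3(BJ)/def2-SVP in the gas phase that comes to 71.4 kcal/mol. On the height, the blind forecast of 45.0 kcal/mol for the barrier in electronic energy above the minimum at the reactant end of the path at B3LYP-D3(BJ)/def2-SVP in the gas phase came out 23.6 kcal/mol too low.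

As for its place along the path, the transition state lies at 67% of the stretch of the path in which the bonds change. The blind forecast that the transition state would be late holds: judged by how far the bond changes have come, the transition state is late.

Now look just beyond the top, again at the same two bonds around C3. There, 74% into the stretch of the path in which the bonds change, the electronic energy at B3LYP-D3(BJ)/def2-SVP in the gas phase stands at 68.1 kcal/mol above the minimum at the reactant end of the path; C3-N6 is 1.59 Å long (bond order 0.72), C9-C3 is 2.20 Å long (0.31).

Do the two bonds change one after the other? The midpoints are what the calculation offers: C3-N6 is half changed at 49% of the stretch of the path in which the bonds change, and C9-C3 is half changed at 61% of that stretch. Concerning the sequence, the blind forecast that C3-N6 would change before C9-C3 along the path has the numbers leaning in its favour: they put C3-N6 ahead, though not by enough on every measure for a firm call.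

That leaves the shape of the path as a whole: the forecast that the path would run in two stages does not hold: along the path the bonds change in one stage.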